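How high is the barrier for this step, and where do the two moving protons sit at the top of it?

Let us begin with what the forecaster could see, and what it could not. It saw the structures, the bonds that change, the level and the medium, and it saw none of the calculated numbers. Here is the reaction as it saw it: `[N+]([O-])(c1c(cc2nc(C)[nH]c2c1)[C@]([O-:9])(OCC(F)(F)F)[NH+:1]1CCCC1)=O.[nH:5]1cccc[c:2]1=[O:3]>>c12nc(C)[nH]c1cc(c([C@](OCC(F)(F)F)([N:1]1CCCC1)[OH:9])c2)[N+](=O)[O-].[OH:3][c:2]1cccc[n:5]1`. In the substrate one carbon bears both O9, with a negative formal charge, and N1, with a positive formal charge and H1. In the pyridone H5 sits on N5, and O3 sits on C2. On the right, O9-H5 and H1-O3 are new bonds, while N1-H1 and N5-H5 are gone. The change drawn is a proton relay by way of 2-pyridone which converts a zwitterionic tetrahedral adduct into the neutral form.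

The forecaster reasoned that charge separation across a single carbon should be very costly in the gas phase. It reasoned that neutralising the substrate should release much energy, and that this should outweigh the cost of the tautomer change in the pyridone. The forecaster expected the barrier to come only from the cyclic relay and the reorganisation of the pyridone. The forecaster pictured H5 moving to O9 first, since it judged the bare oxygen the strongest driver. It reasoned that the charge left on O3 should then pull H1 off N1. It expected H1 to stay closer to N1 at the saddle, clearly stretched. It also expected the forming H1-O3 contact to be short.

Now the calculation. Energies and geometries stem from a neural network potential, OrbMol v2. Energies are gas-phase electronic energy, counted from the path's first minimum; at the reactant end the molecules lie together as a single complex. Overall this step has a reaction energy of -2.1 kcal/mol, from one end of the path to the other, where the products remain together as one complex. The climb to the transition state comes out as a 4.1 kcal/mol barrier. The blind guess of 3.0 kcal/mol for the barrier proved 1.1 kcal/mol too low. The start is one located arrangement of the partners, in one conformer, which need not be the lowest.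

Next, look at H5. The bond it leaves has an N5-H5 length of 1.05 Å at the start of the path, and then an N5-H5 distance of 1.34 Å at the saddle point. The bond it joins has O9-H5 of length 1.15 Å at the saddle point, and then an O9-H5 distance of 0.99 Å at the end of the path. GFN2-xTB yielded the Wiberg bond orders. Around H5 the computation gives a bond order of 0.37 for N5-H5 at the transition state, beside a bond order of 0.49 for O9-H5. In the pyridone there is a bond order of 1.37 for O3-C2.

Finally, take H1. Its two contacts carry a bond order of 0.69 for N1-H1, beside a bond order of 0.19 for H1-O3. The bond it leaves has an N1-H1 length of 1.05 Å at the reactant end of the path, and then an N1-H1 distance of 1.10 Å at the saddle point. The forecast of 1.17 Å for N1-H1 lay 0.07 Å too long. On the pyridone side the optimised structures have H1-O3 of length 1.49 Å in the transition state, and then an H1-O3 distance of 1.00 Å at the product end. The blind forecast of 1.40 Å for H1-O3 at the saddle lay 0.09 Å too short. The potential approximates ωB97M-V with def2-TZVPD. A correction fitted to DFT on related steps lowered the energy of the saddle point by three tenths of a kcal/mol. Electronic energies include no zero-point energy, while a hydrogen moves in this step.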